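Which bonds have to be made and broken in `c1coc([C@H:9]2[CH:7]=[CH:11][CH2:1][CH:4]=[CH:8]2)c1>>c1coc(-[c:9]2[cH:7][cH:11][cH:1][cH:4][cH:8]2)c1.[H][H]`?

The step drawn here, read from left to right, is a loss of dihydrogen from a cyclohexa-1,4-diene to an arene.

One bond has to be made, H9-H1, and two have to be broken, H9-C9 and C1-H1. Both hydrogens sit on the six-membered carbon ring of the reactant `[CH:11]1=[CH:7][CH:9](c2ccco2)[CH:8]=[CH:4][CH2:1]1`, on C9 and C1, the two ring carbons that carry no double bond. C7 and C11 link these two atoms on one side of the ring, and C8 and C4 link them on the other. C9 carries H9 and the furan ring, attached through the furan carbon next to the ring oxygen. C1 carries H1 and a second hydrogen, and no other group. The reactant draws C7-C11 and C4-C8 as double bonds, and the product `[cH:1]1[cH:11][cH:7][c:9](-c2ccco2)[cH:8][cH:4]1` draws its six-membered ring as a benzene ring. C9-C7, C9-C8, C11-C1 and C1-C4, drawn single in the reactant, gain double-bond character. C9 ends with the furan ring and no hydrogen, C1 with one hydrogen, and H9 and H1 leave joined as `[H][H]`.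

The structures are the gas-phase ones throughout, and a solvent model is laid on them in single-point calculations; every barrier here is an electronic energy at B3LYP-D3(BJ)/def2-SVP; a barrier is counted from the reactant at its lowest located minimum. This step's barrier stands at 42.8 kcal/mol in the gas phase and at 42.5 kcal/mol in a conductor-like polarizable continuum model of acetonitrile; that makes a shift of -0.3 kcal/mol. Looking at all 117 counted steps of this class, the same change of medium shifts the barrier by -0.3 kcal/mol in the median, and by -0.5 kcal/mol to -0.1 kcal/mol in eight of ten; this step belongs to those counted and lies within that span. Where a further step of this class comes in, the class's rule gives that step's barrier in the conductor-like model of acetonitrile as the one in the gas phase less 0.3 kcal/mol; the margin that goes with the estimate is 0.2 kcal/mol, the farthest that the span runs from its median; that margin is on the change of medium alone; with 0.2 kcal/mol of margin on 0.3 kcal/mol, eight cases of ten share the sign of the shift, while its size runs from -0.5 kcal/mol to -0.1 kcal/mol. For the step at hand, 42.8 kcal/mol less 0.3 kcal/mol gives 42.5 kcal/mol, the very value computed in the conductor-like model of acetonitrile, to the tenth; had nothing been taken off, 0.3 kcal/mol would lie between the two.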